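The question is what number "the barrier" of this step comes to, and how that number moves with the kind of energy, the level of theory and the medium.

In `FC[C:3]#[CH:6].C[B:1](C)[Cl:7]>>C[B:1](C)/[C:3](CF)=[CH:6]\[Cl:7]`, C3 carries the fluoromethyl group and is joined to C6, which carries a hydrogen at the end of the chain. B1 carries two methyl groups and Cl7. On the right of the arrow, B1 is bonded to C3 and Cl7 is bonded to C6, and C3-C6 is drawn double where the left side draws it triple. So C3-B1 and C6-Cl7 are new bonds, and B1-Cl7 breaks. The step drawn here, read from left to right, is a haloboration of an alkyne, boron and the halogen adding to one side over four centres.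

Two things are open. How high does the saddle point stand above the two separated molecules? And how many different numbers can that one saddle point carry?

The level is ωB97M-V/def2-TZVP//B3LYP-D3(BJ)/def2-SVP in the gas phase, the energies are given in electronic energy and a barrier is counted from the separated molecules, unless something else is named. On that footing the calculation arrives at a barrier of 17.9 kcal/mol at ωB97M-V/def2-TZVP//B3LYP-D3(BJ)/def2-SVP in the gas phase, in electronic energy, above the separated molecules.

What becomes of this number once the vibrations enter? Zero-point energy comes in first, and the step then has a barrier of 19.1 kcal/mol at ωB97M-V/def2-TZVP//B3LYP-D3(BJ)/def2-SVP in the gas phase, in electronic energy with zero-point energy, above the separated molecules. Enthalpy is the next kind, with a barrier of 18.3 kcal/mol at ωB97M-V/def2-TZVP//B3LYP-D3(BJ)/def2-SVP in the gas phase, in enthalpy, above the separated molecules.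

The free energy of activation is the free energy of the saddle point minus that of the starting molecules, at a chosen temperature and standard state. The harmonic treatment of the vibrations yields a barrier of 32.0 kcal/mol at ωB97M-V/def2-TZVP//B3LYP-D3(BJ)/def2-SVP in the gas phase, in free energy (harmonic, 1 atm), above the separated molecules. Treating the low modes after Grimme yields a barrier of 31.9 kcal/mol at ωB97M-V/def2-TZVP//B3LYP-D3(BJ)/def2-SVP in the gas phase, in free energy (low modes after Grimme, 1 atm), above the separated molecules. What does the choice of standard state do? The harmonic treatment now stands at a barrier of 30.1 kcal/mol at ωB97M-V/def2-TZVP//B3LYP-D3(BJ)/def2-SVP in the gas phase, in free energy (harmonic, 1 M), above the separated molecules, and the treatment after Grimme stands at a barrier of 30.0 kcal/mol at ωB97M-V/def2-TZVP//B3LYP-D3(BJ)/def2-SVP in the gas phase, in free energy (low modes after Grimme, 1 M), above the separated molecules. For the level of the geometry, the barrier, counted from the separated molecules, rises by 12.1 kcal/mol when free energy (low modes after Grimme, 1 M) takes the place of electronic energy at B3LYP-D3(BJ)/def2-SVP in the gas phase.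

The next question concerns the level of theory, with the geometries left as they are. The barrier in electronic energy above the separated molecules in the gas phase, always with the saddle point and the minima on both sides as optimised at B3LYP-D3(BJ)/def2-SVP, comes to 14.9 kcal/mol at B3LYP-D3(BJ)/def2-SVP, 21.0 kcal/mol at B3LYP/6-31G(d), 18.9 kcal/mol at M06-2X/6-311+G(d,p), 18.9 kcal/mol at ωB97X-D/6-311+G(d,p) and 17.9 kcal/mol at ωB97M-V/def2-TZVP. Taken one at a time, with B3LYP-D3(BJ)/def2-SVP as the reference, B3LYP/6-31G(d)//B3LYP-D3(BJ)/def2-SVP gives a barrier, counted from the separated molecules, that is 6.1 kcal/mol higher, in electronic energy in the gas phase. Then, with B3LYP-D3(BJ)/def2-SVP as the reference, M06-2X/6-311+G(d,p)//B3LYP-D3(BJ)/def2-SVP gives a barrier, counted from the separated molecules, that is 4.0 kcal/mol higher, in electronic energy in the gas phase. Finally, with B3LYP-D3(BJ)/def2-SVP as the reference, ωB97X-D/6-311+G(d,p)//B3LYP-D3(BJ)/def2-SVP gives a barrier, counted from the separated molecules, that is 4.0 kcal/mol higher, in electronic energy in the gas phase.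

Does a surrounding medium move the number? Going from the gas phase to a conductor-like polarizable continuum model of acetonitrile at B3LYP-D3(BJ)/def2-SVP, in electronic energy, moves the barrier, counted from the separated molecules, by 0.2 kcal/mol: the two values count as about the same, and going from the gas phase to the SMD (solvation model based on density) continuum model of acetonitrile at B3LYP-D3(BJ)/def2-SVP, in electronic energy, moves the barrier, counted from the separated molecules, by 0.4 kcal/mol: the two values count as about the same. The second solvent comes next. Going from the gas phase to a conductor-like polarizable continuum model of toluene at B3LYP-D3(BJ)/def2-SVP, in electronic energy, moves the barrier, counted from the separated molecules, by 0.1 kcal/mol: the two values count as about the same, and going from the gas phase to the SMD (solvation model based on density) continuum model of toluene at B3LYP-D3(BJ)/def2-SVP, in electronic energy, moves the barrier, counted from the separated molecules, by 0.0 kcal/mol: the two values count as about the same.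

Where does the step lead? The path ends in the drawn product, with boron on one alkene carbon and chlorine on the other. The step has a -11.5 kcal/mol reaction energy at B3LYP-D3(BJ)/def2-SVP in the gas phase, in electronic energy, between the minima at the two ends of the path. It also has a -9.1 kcal/mol reaction energy at ωB97M-V/def2-TZVP//B3LYP-D3(BJ)/def2-SVP in the gas phase, in electronic energy, between the minima at the two ends of the path.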